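I begin with the drawing. The chloro reaction is `Cl[C:5]([CH:6]=[CH2:1])=[CH2:3].C/[CH:9]=[CH:7]/C=O>>C[C@H:9]1[CH2:3][C:5](Cl)=[CH:6][CH2:1][C@@H:7]1C=O`. Chlorine sits on C5. C5 is an inner carbon of the diene, and it forms no new bond. It stands next to C3, one of the two diene ends that react. The other end is C1. On the dienophile, C7 carries the formyl group and C9 carries the methyl group. I pair the atoms now: C1 goes to C7, and C3 goes to C9. Two bonds form, C1-C7 and C3-C9. The product ring has six atoms. C6-C5 rises to a double bond. C1-C6, C3-C5 and C7-C9 each drop to a single bond.

Now the one change. The methoxy member carries its group on the same carbon, and its diene is `C=CC(=C)OC`. The dienophile stays as it is.

I weigh the two dienes before any number. The forecaster reasoned that the oxygen lone pair would make methoxy a strong donor. The forecaster thought that this would suit a dienophile activated by an aldehyde. The forecaster judged that inductive pull would largely offset the lone-pair push of chlorine. The chloro diene should stay close to plain butadiene in reactivity. The forecaster expected the methoxy member to have the lower barrier, and it also guessed how wide the gap would be.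

Unless the sentence names something else, read every energy as electronic energy at ωB97M-V/def2-TZVP on geometries from B3LYP-D3(BJ)/def2-SVP in the gas phase and every barrier as measured from the separated molecules. Each member's transition state is the endo one; the exo paths are not compared here. The blind forecast that the methoxy member would have the lower barrier holds: the barrier in electronic energy above the separated molecules at ωB97M-V/def2-TZVP//B3LYP-D3(BJ)/def2-SVP in the gas phase for the chloro member, 19.6 kcal/mol, is higher than that for the methoxy member, 17.4 kcal/mol. As for the size, the blind forecast of 3.0 kcal/mol for the gap by which the methoxy member would lie below the other, both barriers taken in electronic energy above the separated molecules at ωB97M-V/def2-TZVP//B3LYP-D3(BJ)/def2-SVP in the gas phase, came out 0.8 kcal/mol too large, which counts as a hit. I write the difference down, member against member: the barrier in electronic energy above the separated molecules at ωB97M-V/def2-TZVP//B3LYP-D3(BJ)/def2-SVP in the gas phase of the chloro member lies 2.2 kcal/mol above that of the methoxy member.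

Next I look inside each transition state. By bond order is meant the Wiberg bond order in the IAO basis, at B3LYP-D3(BJ)/def2-SVP. The group stands next to C3. The next bond to ask about is C3-C9. The two members are about the same in the C3-C9 distance and the mean share of their change in bond order that the two forming bonds have made, all at the transition state. I commit to that and move on.

Now the bond at the other end of the diene. C1-C7 at the transition state of the chloro member, 2.53 Å, is shorter than that bond at the transition state of the methoxy member, 2.80 Å. I take the chloro member alone: C3-C9 at the transition state of the chloro member, 2.07 Å, is shorter than C1-C7, 2.53 Å, and C3-C9 is further along than C1-C7 at the transition state of the chloro member. Now the methoxy member alone: C1-C7 at the transition state of the methoxy member, 2.80 Å, is longer than C3-C9, 2.05 Å, and at the transition state of the methoxy member, C3-C9 is further along than C1-C7.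

How evenly do the two bonds form? The synchronicity at the transition state of the methoxy member, 0.46, is smaller than that at the transition state of the chloro member, 0.68. And where on the path does each saddle point stand? The transition state is early in both members. Where does the step end? The reaction energy in electronic energy between the separate, relaxed molecules of the two sides at ωB97M-V/def2-TZVP//B3LYP-D3(BJ)/def2-SVP in the gas phase for the chloro member, -43.9 kcal/mol, is lower than that for the methoxy member, -41.9 kcal/mol.

Does the barrier go along with the C1-C7 distance in this pair?

In this pair the lower barrier in electronic energy above the separated molecules at ωB97M-V/def2-TZVP//B3LYP-D3(BJ)/def2-SVP in the gas phase goes with the longer C1-C7 distance at the transition state.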